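Which bonds have to be made and broken in `C[C:1](O)=[O:6].C[CH:4](N)N>>C[C:1](O)([OH:6])[C:4](C)(N)N`? Two bonds have to form, C4-C1 and H4-O6, one has to break, C4-H4, and C1-O6 drops to a single bond. A class means here the same pattern of bonds that form, break or change their order, between the same elements; its members are steps of two public data sets, computed anew.

Now take the two molecules in turn, and keep your eye on the reacting atoms. What is the molecule on the left? It is acetic acid, `C[C:1](=[O:6])O`. Its carbon C1 carries a methyl group, a hydroxyl group and the double bond to O6, and O6 is bonded to nothing but C1. And the molecule on the right? It is `C[CH:4](N)N`, a chain of two carbons. Its carbon C4 carries a methyl group, two amino groups and one hydrogen, H4.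

So where does H4 go? You can read that off the labels: it leaves C4 and ends up on O6. What does C4 take in its place? It takes C1, and all of this happens in the same step. At the saddle point, the reacting atoms C1, O6, H4 and C4 form a ring of four atoms.

What is new in the product, `C[C:4](N)(N)[C:1](C)(O)[OH:6]`? A carbon-carbon bond now joins the two halves. C1 bears a methyl group, two hydroxyl groups and C4, and one of those hydroxyl groups is the new O6 and H4 pair. C4 bears a methyl group, two amino groups and C1, and it has no hydrogen left.

Geometries from B3LYP-D3(BJ)/def2-SVP; on them electronic energies in the gas phase, barriers from the separated molecules. The barrier of this step: 81.3 kcal/mol at B3LYP/def2-SVP; 74.6 kcal/mol at B3LYP-D3(BJ)/def2-SVP; the move, -6.7 kcal/mol. Of its class 89 steps are computed alike: for them that move has a median of -4.8 kcal/mol, and eight of ten lie between -6.6 kcal/mol and -3.8 kcal/mol: this step lies under the lower end of that span. In eight of ten or more of these steps the class's median, added to the barrier at B3LYP/def2-SVP, gave the barrier at B3LYP-D3(BJ)/def2-SVP to within 1.8 kcal/mol: on a next step of the class computed alike allow for that much. For this step the sum did not come within the allowance: 76.5 kcal/mol, 1.9 kcal/mol from its barrier at B3LYP-D3(BJ)/def2-SVP; taken as it is, the barrier at B3LYP/def2-SVP misses that at B3LYP-D3(BJ)/def2-SVP by 6.7 kcal/mol; this step is itself among the 89 steps counted.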